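Swap a 4-bromophenyl for a 2-chlorophenyl on a ring that is about to throw out carbon dioxide: what happens to the barrier? The 4-bromophenyl member is `O=C1C[C@@](c2ccccc2)(c2ccc(Br)cc2)O1` and the 2-chlorophenyl member is `O=C1C[C@](c2ccccc2)(c2ccccc2Cl)O1`. Each is a four-membered lactone, a ring of three carbons and one oxygen. The step, drawn for the 4-bromophenyl member, is `O=[C:4]1[CH2:9][C@@:2](c2ccccc2)(c2ccc(Br)cc2)[O:3]1>>O=[C:4]=[O:3].Brc1ccc([C:2](c2ccccc2)=[CH2:9])cc1`. Two ring bonds break, C9-C4 and C2-O3. Carbon dioxide leaves as O3-C4 becomes a double bond, and C2 and C9 stay joined in an alkene.

The varied group sits on C2, directly on an atom that loses a bond. A plain phenyl group shares C2 in both members. In the 4-bromophenyl group the halogen stands on the ring carbon opposite the point of attachment to C2. In the 2-chlorophenyl group it stands on the ring carbon next to that point.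

That leaves three things to ask. Does the barrier move? Does the transition state look any different? Does the energy at the end of the step change? The level is ωB97M-V/def2-TZVP//B3LYP-D3(BJ)/def2-SVP in the gas phase and the energies are given in electronic energy, unless something else is named; a barrier is counted from the reactant at its lowest located minimum. Now the barrier itself. From the 4-bromophenyl member to the 2-chlorophenyl member the barrier in electronic energy above the reactant at its lowest located minimum at ωB97M-V/def2-TZVP//B3LYP-D3(BJ)/def2-SVP in the gas phase goes up by 3.5 kcal/mol, from 34.8 kcal/mol to 38.3 kcal/mol.

Next, the transition state of each member. Charges are IAO charges and bond orders are Wiberg bond orders in the IAO basis, at B3LYP-D3(BJ)/def2-SVP. The bond to look at is C2-O3, on the atom that carries the change, and then C9-C4, on the other side of the ring. Which of the two has moved on further? C2-O3 is further along than C9-C4 at the transition state of the 4-bromophenyl member, and C2-O3 is further along than C9-C4 at the transition state of the 2-chlorophenyl member. And where on the path does the saddle point sit? In the calculation, the transition state is central in both members. Now the four ring atoms and the two breaking bonds, member against member: the two members are about the same in the share of its change in bond order that C9-C4 has made, the share of its change in bond order that C2-O3 has made, the charge on C9, the charge on C2, the charge on O3 and the charge on C4, all at the transition state.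

Each member ends as carbon dioxide plus its own alkene, `C=C(c1ccccc1)c1ccc(Br)cc1` and `C=C(c1ccccc1)c1ccccc1Cl`. For the energy of that whole change, the reaction energy in electronic energy between the separate, relaxed molecules of the two sides at ωB97M-V/def2-TZVP//B3LYP-D3(BJ)/def2-SVP in the gas phase for the 4-bromophenyl member, -10.7 kcal/mol, and that for the 2-chlorophenyl member, -9.8 kcal/mol, are about the same.

Finally, the barriers from the method behind the optimised structures: the barrier in electronic energy above the reactant at its lowest located minimum at B3LYP-D3(BJ)/def2-SVP in the gas phase for the 4-bromophenyl member, 27.2 kcal/mol, is lower than that for the 2-chlorophenyl member, 30.9 kcal/mol.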